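Which bonds change in the step `COc1cccc([C@H:1]([CH:7]=[CH2:5])[O:8][C:2](C(Cl)(Cl)Cl)=[NH:6])c1>>COc1cccc(/[CH:1]=[CH:7]/[CH2:5][NH:6][C:2](C(Cl)(Cl)Cl)=[O:8])c1`, and where does this step stand in its class?

N6-C5 has to be made and O8-C1 has to be broken. As drawn, from left to right, this step is a [3,3]-sigmatropic rearrangement of an allylic imidate to an amide (the Overman type).

The reactant is an imidate with an open chain. C1 is its stereocentre and carries one hydrogen, a benzene ring with a methoxy group in the meta position, and a vinyl group built from C7 and C5, with C5 as the methylene end. O8 links C1 to C2. C2 also carries a trichloromethyl group, and N6, doubly bonded to C2, bears one hydrogen.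

The product is an amide, again with an open chain, in which the benzene ring stands at one end of the three-carbon unit C1, C7, C5 and the amide nitrogen N6 at the other. C2-O8 rises to a double bond; C2 is the carbonyl carbon of the amide and O8 its oxygen. N6-C2 drops to a single bond, and N6 links C5 to C2. C1-C7 rises to a double bond, drawn trans, with the benzene ring on C1 and C5 on C7 at opposite sides of it. C7-C5 drops to a single bond, and C5 is a methylene group between C7 and N6. C1 bears one hydrogen in the product and is no longer a stereocentre.

The comparison is of electronic energies in the gas phase; a reaction energy is the difference between the reactant and the product, each at its lowest located minimum; one set of geometries, optimised at B3LYP-D3(BJ)/def2-SVP, serves both levels. The reaction energy of this step is -21.9 kcal/mol at B3LYP-D3(BJ)/def2-SVP, -17.7 kcal/mol at ωB97M-V/def2-TZVP; the shift is +4.2 kcal/mol. Over 279 counted steps of this class, the shift has a median of +2.6 kcal/mol, eight of ten from +0.6 kcal/mol to +4.7 kcal/mol; this step, one of those counted, lies inside that span. As to a further step of the class, its reaction energy at B3LYP-D3(BJ)/def2-SVP plus 2.6 kcal/mol stands for the one at ωB97M-V/def2-TZVP; the margin is 2.1 kcal/mol, as far as that span reaches from the median; such a margin covers the move from one level to the other and says nothing of the error left at the second. This step by the rule: -21.9 kcal/mol plus 2.6 kcal/mol comes to -19.3 kcal/mol; the calculation at ωB97M-V/def2-TZVP has -17.7 kcal/mol, a gap of 1.6 kcal/mol, inside the margin.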